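Name the bonds that have to be made and broken, atom label by atom label, from this drawing: `C[Si](C)(C)O[C-:9]([CH:8]=[CH2:1])[N+:6]#[C:5]C>>C[Si](C)(C)O[C:9]1=[CH:8][CH2:1][C:5](C)=[N:6]1`. The step drawn here, read from left to right, is a 1,5-electrocyclisation of a C-vinyl nitrile ylide. Look at the left side. You have an open chain in which C1 is a terminal methylene carbon with two hydrogens, double-bonded to C8. C8 carries one hydrogen and is joined to C9. C9 bears the formal negative charge and the oxygen of a trimethylsilyl ether, and it is bonded to N6, which has the formal positive charge. N6 is tied by a triple bond to C5, and C5 carries a methyl group. And the right side? You have a neutral molecule with a five-membered ring that holds one nitrogen. Which bond is new there? C1-C5 forms, and it is the one bond that forms; no bond breaks. What happens around it? C8-C1 drops to a single bond and C9-C8 rises to a double bond. Between N6 and C5 the drawing has a double bond in place of the triple bond. And the formal charges? Neither remains on the right side. The geometries come from B3LYP-D3(BJ)/def2-SVP and stay the same at both levels; all energies are electronic energies in the gas phase; reaction energies are differences between the reactant and the product, each at its lowest located minimum. At B3LYP-D3(BJ)/def2-SVP this step's reaction energy is -46.6 kcal/mol; at ωB97M-V/def2-TZVP it is -54.5 kcal/mol: the reaction energy shifts by -7.9 kcal/mol. For this class (99 counted steps), the same change of level shifts the reaction energy by -8.9 kcal/mol in the median, by -9.8 kcal/mol to -7.5 kcal/mol in eight of ten; among those counted, this step lies inside that span. As to a further step of the class, the estimate of the reaction energy at ωB97M-V/def2-TZVP is the value at B3LYP-D3(BJ)/def2-SVP less 8.9 kcal/mol, with a margin of 1.4 kcal/mol (how far the span above reaches from its median); the margin tells how well the one level can stand in for the other in this class, not how accurate either is. For this step the rule yields -46.6 kcal/mol less 8.9 kcal/mol, that is -55.5 kcal/mol; the calculation at ωB97M-V/def2-TZVP has -54.5 kcal/mol; the difference, 1.0 kcal/mol, is inside the margin.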